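`CO[C:5](=[CH2:1])[O:6][CH2:9]/[CH:7]=[CH:2]/C(F)(F)F`

Groups at the reacting atoms, straight off the drawing: a methoxy group on C5 and a trifluoromethyl group on C2, in `CO[C:5](=[CH2:1])[O:6][CH2:9]/[CH:7]=[CH:2]/C(F)(F)F>>CO[C:5]([CH2:1][C@@H:2](C(F)(F)F)[CH:7]=[CH2:9])=[O:6]`. As drawn, from left to right, this step is a Claisen-type [3,3]-sigmatropic rearrangement of an allyl vinyl or allyl aryl ether, sulfide or amine. On the left stands one open-chain molecule, a ketene acetal. C5 has a double bond to the methylene end C1 and a single bond to O6, and O6 is joined to the methylene carbon C9. C9 is joined to C7, and C7 has a double bond to C2, drawn trans. C2 carries one hydrogen. On the right stands another open-chain molecule, a methyl ester with a terminal vinyl group. C5 is now the ester carbon, with O6 as its carbonyl oxygen, and C1 is a methylene carbon joining C5 to C2. C2 is a stereocentre, its four partners being hydrogen, the trifluoromethyl group, C1 and C7. C7 and C9 are the two carbons of the vinyl group. The new bond is C1-C2, and O6-C9 is gone. C5-O6 rises to a double bond and C9-C7 rises to a double bond, while C1-C5 drops to a single bond and C7-C2 drops to a single bond. Electronic energies in the gas phase are used throughout; by reaction energy is meant the difference between the reactant and the product, each at its lowest located minimum; the geometries come from B3LYP-D3(BJ)/def2-SVP and stay the same at both levels. This step's reaction energy is -34.4 kcal/mol at M06-2X/def2-TZVP and -37.1 kcal/mol at ωB97M-V/def2-TZVP; that is a shift of -2.7 kcal/mol. Over 2,197 counted steps of this class, the shift has its median at -2.6 kcal/mol; -3.4 kcal/mol to -1.4 kcal/mol holds eight of ten; this step, one of those counted, lies inside that span. Given a further step of the class, take 2.6 kcal/mol off the value at M06-2X/def2-TZVP, and the result estimates that step's reaction energy at ωB97M-V/def2-TZVP, with a margin of 1.2 kcal/mol (how far that span reaches from its median); that margin is on the change of level alone. For this step the rule yields -34.4 kcal/mol less 2.6 kcal/mol, that is -37.0 kcal/mol; at ωB97M-V/def2-TZVP the calculation gives -37.1 kcal/mol; the two values lie 0.1 kcal/mol apart, inside the margin.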